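At the reactant end of the path stand two molecules, with labels on the atoms that react: `COC(=O)C[N+:1](=[CH2:3])[O-:2].O=[N+]([O-])/[CH:8]=[CH:5]/C(F)(F)F>>COC(=O)C[N:1]1[CH2:3][C@H:5](C(F)(F)F)[C@@H:8]([N+](=O)[O-])[O:2]1`. On the left, N1 carries a formal positive charge and has three neighbours: O2 with its formal negative charge, the methylene carbon C3 joined by a double bond, and a short chain that ends in the methyl ester group. On the right is an alkene with its double bond between C5 and C8; C5 bears the trifluoromethyl group and C8 bears the nitro group.

The step drawn here, read from left to right, is a 1,3-dipolar cycloaddition of a nitrone to an alkene.

Reading the two sides of the arrow against each other, two bonds form: C3-C5 and O2-C8. The new ring holds five atoms, in the order N1, C3, C5, C8, O2. In the drawing of the product, C3-N1 drops to a single bond and C5-C8 drops to a single bond, the formal charges on N1 and O2 are gone, and C5 and C8 are both stereocentres. The ester chain stays on N1, the trifluoromethyl group stays on C5 and the nitro group stays on C8.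

Two conventions now apply to everything that comes. Unless something else is named, barriers are counted from the complex of the two partners and given in electronic energy, in the gas phase, at B3LYP-D3(BJ)/def2-SVP. In the same way, by bond order is meant the Wiberg bond order in the IAO basis, by charge the IAO charge.

How far apart do C3 and C5 stand, and O2 and C8? Once 1% of the stretch of the path in which the bonds change lies behind, the electronic energy at B3LYP-D3(BJ)/def2-SVP in the gas phase has come to 2.1 kcal/mol above the complex of the two partners; C3-C5 measures 2.66 Å (bond order 0.09), O2-C8 measures 2.44 Å (0.10).

Where on this stretch does the transition state lie? The transition state comes at 43% of the stretch of the path in which the bonds change.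

How far have the bond changes come at that point? Judged by how far the bond changes have come at the transition state, 35% on average (under 40% early, over 60% late), the transition state is early; the per cent of the stretch says where it lies on the way, which is another measure.

How high does the transition state stand? The optimised saddle point carries a 7.1 kcal/mol barrier in electronic energy above the complex of the two partners at B3LYP-D3(BJ)/def2-SVP in the gas phase. Beside it stands a 9.9 kcal/mol barrier in electronic energy above the complex of the two partners at ωB97M-V/def2-TZVP//B3LYP-D3(BJ)/def2-SVP in the gas phase. The path has a single stage.

C3 is the methylene end of the nitrone, and C5 is the alkene carbon with the trifluoromethyl group. O2 is the nitrone oxygen, and C8 is the alkene carbon with the nitro group. Look again at C3 with C5 and at O2 with C8: once 50% of the stretch of the path in which the bonds change lies behind, the electronic energy at B3LYP-D3(BJ)/def2-SVP in the gas phase has come to 6.6 kcal/mol above the complex of the two partners; C3-C5 measures 1.99 Å (bond order 0.54), O2-C8 measures 2.07 Å (0.40).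

At 50% of that stretch the path is not yet at its end: the energy there lies 35.4 kcal/mol above the minimum at the product end of the path. The calculation gives a reaction energy that comes to -28.8 kcal/mol in electronic energy between the minima at the two ends of the path at B3LYP-D3(BJ)/def2-SVP in the gas phase. The path computed for this step runs through the exo saddle point, though the endo one is lower in energy.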